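What can be read off the drawings before any energy is known? In `Cl[C:6]1=[CH:1]C[CH:3]=[CH:2]1.FC(F)(F)[CH:5]=[O:7]>>FC(F)(F)[C@H:5]1[C@H:3]2C[C@H:1]([C:6](Cl)=[CH:2]2)[O:7]1` a five-membered diene ring, `Cl[C:6]1=[CH:1]C[CH:3]=[CH:2]1`, meets the aldehyde `[O:7]=[CH:5]C(F)(F)F`, whose carbon C5 bears a trifluoromethyl group. C3-C5 forms and C1-O7 forms, and the reacting atoms make a ring of six atoms at an exo transition state. The one group that varies stands on C6. C6 is joined to C1 and to C2, and it takes no new bond itself. The chloro member has a chlorine there; the methyl member, `CC1=CCC=C1`, has a methyl group and is otherwise built alike.

What would such a change do? The forecaster reasoned that the diene should supply the electrons and that the aldehyde should accept them. It reasoned, mistakenly, that a donor on C6 would push density toward C3; a donor there in fact pushes it toward C1. The forecaster thought the methyl group would act as a true donor. It thought that in the chloro group the inductive pull would outweigh the donation of the lone pairs. The forecaster expected the methyl member to have the lower barrier, and it expected the gap to be electronic in origin.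

An energy is now needed, and its convention has to be fixed: energies are given in electronic energy at ωB97M-V/def2-TZVP//B3LYP-D3(BJ)/def2-SVP in the gas phase, unless something else is named, and a barrier is counted from the separated molecules. On the direction, the blind forecast that the methyl member would have the lower barrier holds: the barrier in electronic energy above the separated molecules at ωB97M-V/def2-TZVP//B3LYP-D3(BJ)/def2-SVP in the gas phase for the chloro member, 14.4 kcal/mol, is higher than that for the methyl member, 12.4 kcal/mol. How wide is the gap? In the calculation the barrier in electronic energy above the separated molecules at ωB97M-V/def2-TZVP//B3LYP-D3(BJ)/def2-SVP in the gas phase of the chloro member lies 2.0 kcal/mol above that of the methyl member. The blind forecast of 2.5 kcal/mol for the gap by which the methyl member would lie below the other, both barriers taken in electronic energy above the separated molecules at ωB97M-V/def2-TZVP//B3LYP-D3(BJ)/def2-SVP in the gas phase, came out 0.5 kcal/mol too large, which counts as a hit.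

What has to be known next is how each transition state looks, and for that charges are IAO charges and bond orders are Wiberg bond orders in the IAO basis, at B3LYP-D3(BJ)/def2-SVP. The group stands next to C1. Which of the two new bonds has come further in the chloro member? There C3-C5 is further along than C1-O7 at the transition state of the chloro member. And with methyl on C6? Here too the optimised structure speaks: C3-C5 is further along than C1-O7 at the transition state of the methyl member. As for the place along the path, the transition state is central in both members. Set side by side, the two members are about the same in the share of its change in bond order that C3-C5 has made, the share of its change in bond order that C1-O7 has made, the charge on C3, the charge on C1, the charge on C5 and the charge on O7, all at the transition state.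

Where does the step end? At the products, the reaction energy in electronic energy between the separate, relaxed molecules of the two sides at ωB97M-V/def2-TZVP//B3LYP-D3(BJ)/def2-SVP in the gas phase for the methyl member, -21.8 kcal/mol, is lower than that for the chloro member, -20.3 kcal/mol. Does the gap also appear at the level of the geometry itself? There the barrier in electronic energy above the separated molecules at B3LYP-D3(BJ)/def2-SVP in the gas phase for the methyl member, 7.4 kcal/mol, is lower than that for the chloro member, 9.5 kcal/mol.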